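The reactant side as drawn is one open chain: an enamine carbon-carbon double bond that carries an amino group at one end and a hydroxyl group at the other, then a methylene, then a primary amide.

`N/[CH:2]=[C:6](/O)C[C:1](=O)[NH2:7]>>N[CH:2]([C:6]1(O)C[C:1]1=O)[NH2:7]`

On the product side a three-membered ring with a ketone has closed, and the amide nitrogen sits on the former enamine carbon. C1-C6 forms, N7-C2 forms and C1-N7 breaks.

The Wiberg bond orders (IAO basis, at B3LYP-D3(BJ)/def2-SVP) of the bonds that change, each at the reactant end of the path, at the transition state and at the product end: C1-C6 0.01, 0.76, 0.92; N7-C2 0.00, 0.51, 0.99; C1-N7 1.25, 0.78, 0.00; C6-C2 1.73, 1.01, 0.95.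

C1-C6 joins the amide carbonyl carbon to the hydroxyl-bearing alkene carbon and closes the small ring, while C1-N7 is the amide bond itself. In the calculation, among the bonds that form or break the one furthest along at the transition state is C1-C6, which forms, at 82% of its change in bond order; the one least far along is C1-N7, which breaks, at 38%.

N7-C2 is the new link from the amide nitrogen to the alkene carbon that already holds an amino group. The transition state has a single imaginary frequency of 429i cm-1; of the stretching of the three forming and breaking bonds in that mode N7-C2 makes up the largest share, 90%.

Again reactant end, transition state, product end of the path: the labelled atoms' IAO charges, at B3LYP-D3(BJ)/def2-SVP, in e: C1 0.44, 0.35, 0.37; N7 -0.47, -0.44, -0.58; C2 -0.10, 0.12, 0.10; C6 0.13, 0.11, 0.15.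

C2 is the alkene carbon with one hydrogen and the amino group, next to C6 in the chain. By the computed charges, among the labelled atoms C2 has become more positive by 0.22 e on the way to the transition state, more than any other.

Summed without regard to sign, the charge on the labelled atoms is smaller at the transition state than at either end of the path.

The Wiberg orders of an atom's own changing bonds, summed at the reactant end of the path, then at the transition state, then at the product end: C2 (N7-C2 and C6-C2): 1.73, 1.52, 1.94, with its lowest value at the transition state.

For this migration of the amide nitrogen N7 with ring closure at C1, the calculation gives a barrier of 75.7 kcal/mol in electronic energy above the minimum at the reactant end of the path at ωB97M-V/def2-TZVP//B3LYP-D3(BJ)/def2-SVP in the gas phase.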